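`C[C:4](=[O:7])[C:1](c1ncco1)=[C:8]=[O:9].[CH2:3]=[O:10]>>C[C:4]1=[C:1](c2ncco2)[C:8](=[O:9])[O:10][CH2:3][O:7]1`

`COC(OC)[C:1](=[C:8]=[O:9])[C:4](C)=[O:7].[CH2:3]=[O:10]>>COC(OC)[C:1]1=[C:4](C)[O:7][CH2:3][O:10][C:8]1=[O:9]`

The two reactions shown share their class: either one, taken from left to right as drawn, is a [4+2] cycloaddition of an alpha-oxoketene with a carbonyl compound to a 1,3-dioxin-4-one.

Common to both reactions is the make-up of the left-hand side: formaldehyde, with its carbon C3 and its oxygen O10, stands beside an alpha-oxoketene in which C1 carries the ketene carbon C8, with its oxygen O9, and the acetyl carbon C4, with its oxygen O7. The right-hand side of each is a single molecule with a six-membered ring of four carbon atoms and two oxygen atoms. Two new bonds, the same in both members, make this ring: O7-C3 forms and C8-O10 forms, which closes the sequence C4, C1, C8, O10, C3, O7. As drawn, O7-C4, C1-C8 and C3-O10 each drops to a single bond, and C4-C1 rises to a double bond. Every pair of atoms bonded on the left-hand side stays bonded on the right-hand side. The one changed group stands on C1: the oxazol-2-yl member has an oxazol-2-yl ring there, and the dimethoxymethyl member has a carbon bearing two methoxy groups. C1 is itself an atom whose bonds change, so on each side the group sits directly on such an atom: on the left-hand side on the ketene carbon C1, on the right-hand side on the ring atom C1, between C4 and C8.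

The level B3LYP-D3(BJ)/def2-SVP and electronic energy are common to the four reaction energies; lower means further towards the negative; at 1.0 kcal/mol or less apart, two reaction energies are too close to call; the same structures, those optimised in the gas phase, are used in both media; both reaction energies are defined alike: the difference between the separate, relaxed molecules of the two sides, with the left-hand side subtracted.

Taken in the gas phase, the reaction energy is -36.9 kcal/mol in the oxazol-2-yl member's case and -36.7 kcal/mol in the dimethoxymethyl member's, 0.2 kcal/mol from each other: no lower member is named.

In a conductor-like polarizable continuum model of toluene the reaction energy of the oxazol-2-yl member is -37.0 kcal/mol and that of the dimethoxymethyl member -35.9 kcal/mol: a difference of 1.1 kcal/mol, and the oxazol-2-yl member lies lower.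

The difference, the dimethoxymethyl member's reaction energy less the oxazol-2-yl member's, is what a formal exchange would cost or give: the dimethoxymethyl member's reaction forwards together with the oxazol-2-yl member's backwards.

On going from the gas phase to the conductor-like model of toluene the reaction energy of the oxazol-2-yl member shifts by -0.1 kcal/mol, the one of the dimethoxymethyl member by +0.8 kcal/mol; the difference between the two changes by 0.9 kcal/mol, from +0.2 kcal/mol to +1.1 kcal/mol.

For 824 pairs from 468 reactions of the class, signs aside, the median is 0.9 kcal/mol for a reaction energy's shift and 0.3 kcal/mol for a difference's change, and 0.6 kcal/mol bounds the change in eight pairs out of ten; for the 551 pairs that can be ranked in the gas phase, the ranking in the conductor-like model of toluene is the same in 524, reversed in none and too close to call in 27; this pair was itself counted.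

For a pair of the class that was not counted, the difference in the conductor-like model of toluene can be put equal to the one in the gas phase, a rule that is off by 0.6 kcal/mol or less eight times out of ten; the ranking is kept in 524 of 551 ranked pairs; for a single reaction energy the median shift is 0.9 kcal/mol, two times the difference's 0.3 kcal/mol or more; the accuracy of the continuum model is not what these counts test.

This pair's own difference changes by 0.9 kcal/mol between the two settings, outside the rule's 0.6 kcal/mol; and a ranking is possible in the conductor-like model of toluene (the oxazol-2-yl member lower) but not in the gas phase.

How often such an estimate holds was counted on some computed cases of the class; for further cases it may hold less often.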